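I start with the drawing: `C1CC[C:3]([C:4](C2OCCO2)=[O:2])=[C:8]([CH3:6])C1>>C1CC/[C:3](=[C:4](\C2OCCO2)[OH:2])[C:8](=[CH2:6])C1`. C3 and C8 sit in a six-membered carbon ring, joined to each other by the ring's double bond. C8 carries a methyl group, which is C6 with H6 among its hydrogens. C3 carries the carbonyl carbon C4. C4 holds O2 and also a five-membered ring with two oxygens in it. None of that ring's atoms bears a label.

Now I compare the two sides. H6 sits on C6 at the left and on O2 at the right. H6-C6 breaks and H6-O2 forms. I walk along the chain between those two ends. C6-C8 rises to a double bond. C8-C3 drops to a single bond. C3-C4 rises to a double bond. C4-O2 drops to a single bond. The right side has a hydroxyl group on C4 and a methylene end on C8. The step drawn here, read from left to right, is a [1,5] sigmatropic shift of hydrogen from a methyl group, cis to the carbonyl group, to the oxygen of an enone or enal, giving a dienol.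

Next I pin down the geometry. The saddle point and the minima on both sides were optimised at B3LYP-D3(BJ)/def2-SVP. Here the level is B3LYP-D3(BJ)/def2-SVP in the gas phase, energies are told in electronic energy and a barrier is measured from the reactant at its lowest located minimum, save where something else is named. The two other levels, B3LYP-D3(BJ)/6-31G(d) and ωB97X-D/def2-TZVP, are single points on those same geometries. How high is the barrier for this shift of H6? What does each of the other levels do to that number? I take the shifts before the barriers.

I begin with the level that differs from the reference in its basis set alone. With B3LYP-D3(BJ)/def2-SVP as the reference, B3LYP-D3(BJ)/6-31G(d)//B3LYP-D3(BJ)/def2-SVP gives a barrier, counted from the reactant at its lowest located minimum, that is 3.8 kcal/mol higher, in electronic energy in the gas phase. Then I turn to the level that differs in both functional and basis set. With B3LYP-D3(BJ)/def2-SVP as the reference, ωB97X-D/def2-TZVP//B3LYP-D3(BJ)/def2-SVP gives a barrier, counted from the reactant at its lowest located minimum, that is 3.3 kcal/mol higher, in electronic energy in the gas phase.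

Now the barriers themselves, in that same order. The reference shows a 29.5 kcal/mol barrier in electronic energy above the reactant at its lowest located minimum at B3LYP-D3(BJ)/def2-SVP in the gas phase. The first single point shows a 33.3 kcal/mol barrier in electronic energy above the reactant at its lowest located minimum at B3LYP-D3(BJ)/6-31G(d)//B3LYP-D3(BJ)/def2-SVP in the gas phase. The second single point shows a 32.8 kcal/mol barrier in electronic energy above the reactant at its lowest located minimum at ωB97X-D/def2-TZVP//B3LYP-D3(BJ)/def2-SVP in the gas phase.

One question is left. What separates the two ends of the path, the enone and the dienol? I keep the same order. The reference shows a reaction energy that comes to 11.7 kcal/mol in electronic energy between the reactant and the product, each at its lowest located minimum at B3LYP-D3(BJ)/def2-SVP in the gas phase. The first single point shows a reaction energy that comes to 15.8 kcal/mol in electronic energy between the reactant and the product, each at its lowest located minimum at B3LYP-D3(BJ)/6-31G(d)//B3LYP-D3(BJ)/def2-SVP in the gas phase. The second single point shows a reaction energy that comes to 11.2 kcal/mol in electronic energy between the reactant and the product, each at its lowest located minimum at ωB97X-D/def2-TZVP//B3LYP-D3(BJ)/def2-SVP in the gas phase.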